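`N#CC[C:3]1=[CH:4][CH2:6][S:8](=O)(=O)[C@@H:1]1c1ccccc1`

Note to self, reading the drawing: a phenyl group sits on C1, which also carries S8, the sulfonyl sulfur with its two oxygens, and a cyanomethyl group sits on C3, the ring neighbour of C1. The whole reaction as drawn: `N#CC[C:3]1=[CH:4][CH2:6][S:8](=O)(=O)[C@@H:1]1c1ccccc1>>N#CC/[C:3]([CH:4]=[CH2:6])=[CH:1]\c1ccccc1.O=[S:8]=O`. The step drawn here, read from left to right, is a cheletropic loss of sulfur dioxide from a 3-sulfolene to a diene. The left side is one molecule, `N#CC[C:3]1=[CH:4][CH2:6][S:8](=O)(=O)[C@@H:1]1c1ccccc1`, a ring of five atoms, C1, C3, C4, C6 and S8, with a double bond between C3 and C4. The right side has two molecules: the open-chain diene `[CH2:6]=[CH:4]/[C:3](=[CH:1]/c1ccccc1)CC#N` and sulfur dioxide, `O=[S:8]=O`. Two bonds break, C6-S8 and C1-S8, both of them at sulfur. No new connection appears between atoms that stood apart on the left. Among the carbons, C4-C3 drops to a single bond, C6-C4 rises to a double bond, and C3-C1 rises to a double bond. The four ring carbons make up the diene chain, running C6, C4, C3, C1, with a methylene end at C6. S8 stands in a separate molecule on the right. C1 is a stereocentre with a specified configuration on the left; on the right that stereocentre is gone, and the drawing specifies the geometry of the C3-C1 double bond instead: the phenyl group stands on the same side as the cyanomethyl group, across from the vinyl group. For both reaction energies the reactant side's energy is taken off the product side's: a difference between the separate, relaxed molecules of the two sides; in this class one molecule becomes two; everything here is at B3LYP-D3(BJ)/def2-SVP in the gas phase, the geometries and harmonic frequencies too; free energies are for ideal gases at 298.15 K, each species at 1 atm. This step has an electronic reaction energy of 7.4 kcal/mol; in free energy it stands at -8.4 kcal/mol: a correction of -15.8 kcal/mol. The entropy term alone comes to -13.7 kcal/mol: two molecules move and turn freely where one did, and what was vibration is now free motion; the remaining -2.1 kcal/mol of the correction comes from zero-point energy and thermal enthalpy. For the 8,144 computed steps of whatever class in which one molecule becomes two, the largest with 24 non-hydrogen atoms, the corrections centre on a median of -15.1 kcal/mol, with four in five between -17.1 kcal/mol and -13.3 kcal/mol; where no class is known, take 15.1 kcal/mol off the electronic reaction energy and keep a margin of 2.0 kcal/mol. That margin comes from the steps counted, most of which lose a small molecule, and does not hold for every class: many steps that split a molecule take off about 18 kcal/mol. -16.5 kcal/mol is the median correction of 493 counted steps of this one class; four in five of them lie from -17.4 kcal/mol to -15.9 kcal/mol; this step's own correction lies over that range. The finer rule puts the reaction energy in free energy of a further step of the class at its electronic reaction energy less 16.5 kcal/mol, margin 0.9 kcal/mol, as far as that range reaches from the median; both margins are on the correction between the two kinds of energy, neither on the level's own error. On this step the coarser rule gives -7.7 kcal/mol against -8.4 kcal/mol computed: 0.7 kcal/mol apart, inside the coarser rule's margin of 2.0 kcal/mol. By the class's rule the estimate is 7.4 kcal/mol less 16.5 kcal/mol, or -9.1 kcal/mol: a gap of 0.7 kcal/mol to the computed -8.4 kcal/mol, inside that rule's margin of 0.9 kcal/mol; on this step neither rule is the closer; since the class's margin is the longer side of the class's range, a step beyond the end nearer the median can still lie inside that margin. B3LYP-D3(BJ)/def2-SVP puts this step's electronic reaction energy too low: on the same geometries ωB97M-V/def2-TZVP gives +16.4 kcal/mol.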